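What has to be made and what has to be broken in `FC(F)(F)[C:7]#[N+:2][O-:5].CC[C:3]#[C:9]C(=O)OC>>CC[c:3]1[o:5][n:2][c:7](C(F)(F)F)[c:9]1C(=O)OC`, with C7-C9 and O5-C3 as the new bonds on the product side?

The step drawn here, read from left to right, is a 1,3-dipolar cycloaddition of a nitrile oxide to an alkyne.

Which molecules stand on the left? One is trifluoroacetonitrile oxide, an open chain of C7, N2 and O5, with a triple bond C7-N2, a formal positive charge on N2 and a formal negative charge on O5. The other is an open-chain alkyne with the triple bond C3-C9.

What stands on the right? There is one molecule, an isoxazole with no formal charge. Its ring has five atoms, in the order O5, N2, C7, C9, C3.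

What becomes of the two triple bonds? As drawn, neither pair of atoms comes apart: C7 stays bonded to N2, and C9 stays bonded to C3. In a drawing of the ring with localised bonds, C7-N2 drops to a double bond, and C9-C3 drops to a double bond.

What sits at the reacting atoms? C7 bears the trifluoromethyl group, C9 bears the methyl ester group, and C3 bears an ethyl group. N2 and O5 carry no substituent.

Electronic energies in the gas phase are used throughout; reaction energies are differences between the separate, relaxed molecules of the two sides; the two levels differ in how the energy is computed, not in the structures: the geometries are those of B3LYP-D3(BJ)/def2-SVP.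

This step's reaction energy reads -84.4 kcal/mol at B3LYP/def2-SVP and -92.2 kcal/mol at B3LYP-D3(BJ)/def2-SVP: the reaction energy shifts by -7.8 kcal/mol.

Within the class, over 231 counted steps, the median shift is -7.0 kcal/mol and eight of ten fall between -8.5 kcal/mol and -5.4 kcal/mol; among those counted, this step lies inside that span.

With a further step of this class in hand, its reaction energy at B3LYP/def2-SVP less 7.0 kcal/mol stands for the one at B3LYP-D3(BJ)/def2-SVP, give or take 1.6 kcal/mol, as far as that span reaches from the median; that margin is on the change of level alone.

Worked on this step, -84.4 kcal/mol less 7.0 kcal/mol makes -91.4 kcal/mol; at B3LYP-D3(BJ)/def2-SVP the calculation gives -92.2 kcal/mol; the two values lie 0.8 kcal/mol apart, inside the margin.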